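The reaction as drawn is `CC1(CCC=C([C@H]1/[CH:7]=[CH:8]/C(=O)/C=C/c1cc(ccc1)C)C)C.[cH:3]1[cH:1][cH:6]o[cH:5]1>>c1c(cccc1C)/C=C/C([C@@H:8]1[C@H:5]2[CH:3]=[CH:1][C@@H:6]([C@H:7]1[C@@H]1C(C)=CCCC1(C)C)O2)=O`. In the substrate, C7 and C8 are joined by a double bond. C7 carries a ring carbon that stands next to a carbon with two methyl groups. C8 carries the ketone carbon, and the far side of the ketone bears a second alkene ending in a methyl-substituted phenyl ring. In the furan, the oxygen is bonded to C5 and C6, and C1 and C3 complete the ring. In the product, C7-C6 and C8-C5 form, C7-C8, C6-C1 and C3-C5 drop to single bonds, and C1-C3 rises to a double bond. The oxygen bridges C5 and C6 in the new ring.

Read left to right, the step is a Diels-Alder reaction.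

The forecaster was given the drawings, the bonds that change, the method and the questions, but no number. The forecaster reasoned that furan would be a poor diene because the step sacrifices its aromatic stabilization. The forecaster expected the ketone to activate the alkene by lowering its acceptor orbital. It thought the styryl arm would add a little further acceptance. It also thought conjugation on both sides of the ketone would partly offset this activation. The forecaster reasoned that the large neighbour at C7 would raise the barrier relative to a simple terminal vinyl ketone. Dispersion contact between the two molecules should recover part of this cost. The forecaster concluded with one estimate for the barrier. The forecaster reasoned that polarization by the ketone would make C7 the electrophilic end. It expected C6 to bond there ahead of the other pair, which should give a shorter C7-C6 distance and a longer C8-C5 distance. The forecaster thought the neighbour at C7 would moderate this difference. It did not expect that neighbour to reverse the difference.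

A neural network potential named OrbMol v2 provided both geometries and energies. The potential imitates ωB97M-V with def2-TZVPD. Geometries and energies both carry a correction from a small network trained on related steps at the potential's target DFT level. The measure is gas-phase electronic energy, from the separated molecules.

The calculation gives the step an activation barrier of 24.9 kcal/mol; the blind guess of 20.0 kcal/mol for the barrier ended up 4.9 kcal/mol too low. The energy balance of the step is a -7.1 kcal/mol reaction energy between the isolated, relaxed molecules of the two sides. One starting conformer underlies the barrier.

The bonds come next. GFN2-xTB gave the Wiberg bond orders and the charges. The alkene of the substrate shows a C7-C8 bond order of 1.41 at the saddle. Around the furan ring the calculation finds a C6-C1 bond order of 1.29, a C1-C3 bond order of 1.54 and a C3-C5 bond order of 1.33.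

The new bond at C7 has a C7-C6 bond order of 0.41. The product has C7-C6 at 1.56 Å at the end of the path. The optimised saddle point has C7-C6 at 2.05 Å at the saddle point; the guess of 2.12 Å for C7-C6 ended up 0.07 Å too long.

The new bond at C5 has a C8-C5 bond order of 0.30. The product has C8-C5 at 1.57 Å at the path's end. The same saddle point has C8-C5 of length 2.21 Å in the transition state; the guess of 2.30 Å for C8-C5 ended up 0.09 Å too long. The carbonyl group on the alkene lies away from the diene (exo), and the other approach is not told here.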